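`C/[C:5](C1OCCO1)=[S+:1]\[O-:9].O=C[CH:8]=[CH2:3]>>C[C@@:5]1(C2OCCO2)[S:1][O:9][CH2:3][C@@H:8]1C=O`

`C/[C:5](C1OCCO1)=[S+:1]\[O-:9].FC(F)(F)[CH:8]=[CH2:3]>>C[C@@:5]1(C2OCCO2)[S:1][O:9][CH2:3][C@@H:8]1C(F)(F)F`

Taken from left to right as drawn, the one reaction is a 1,3-dipolar cycloaddition of a sulfine (a thiocarbonyl oxide) to an alkene and so is the other.

The single change between the two structures is the group on C8: the formyl member has a formyl group there, the trifluoromethyl member a trifluoromethyl group. On the left-hand side of each reaction stand two separate molecules. One is the sulfine, which both members share: C5 is double-bonded to S1, S1 bears a formal positive charge and is singly bonded to O9, and O9 bears a formal negative charge; C5 also carries a methyl group and a dioxolane ring. The other is the alkene, with its double bond C8-C3, C3 being a methylene end and C8 bearing the varied group. On the right-hand side of each reaction stands one neutral molecule, a five-membered ring running from S1 through O9, C3, C8 and C5 back to S1. Two bonds are new on that side: C5-C8 forms and O9-C3 forms. No pair of atoms bonded on the left-hand side is parted, but C5-S1 drops to a single bond and C8-C3 drops to a single bond, and the formal charges on S1 and O9 are gone. The varied group sits directly on C8, an atom whose bonds change, and is attached through its carbon atom on both sides: on the left-hand side at the substituted end of the alkene, on the right-hand side on the ring carbon bonded to C5 and C3.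

Lower means more negative or less positive, and a lower member is named only where the two differ by more than 1.0 kcal/mol; the same structures, those optimised in the gas phase, are used in both media; the reaction energies compared are electronic ones, from the single level B3LYP-D3(BJ)/def2-SVP; both reaction energies are defined alike: the difference between the separate, relaxed molecules of the two sides, with the left-hand side subtracted. In the gas phase the reaction energy of the formyl member is -39.6 kcal/mol and that of the trifluoromethyl member -43.4 kcal/mol; the two differ by 3.8 kcal/mol, with the trifluoromethyl member the lower. The formyl member's reaction energy in a conductor-like polarizable continuum model of acetonitrile amounts to -36.1 kcal/mol, the trifluoromethyl member's to -39.5 kcal/mol: the trifluoromethyl member is lower in reaction energy by 3.4 kcal/mol. Run the trifluoromethyl member's reaction forwards and the formyl member's backwards, on paper: the energy of that exchange is the trifluoromethyl member's reaction energy less the formyl member's. The step from the gas phase to the conductor-like model of acetonitrile changes the reaction energy of the formyl member by +3.5 kcal/mol and that of the trifluoromethyl member by +3.9 kcal/mol; the difference was -3.8 kcal/mol and becomes -3.4 kcal/mol: a change of 0.4 kcal/mol. From 376 reactions of this class 480 pairs were formed and counted: the median sizes are 3.4 kcal/mol for the shift of a reaction energy and 0.6 kcal/mol for the change of a difference; in eight pairs out of ten the change stays at 1.1 kcal/mol or less; a lower member is named in the gas phase in 374 pairs; in the conductor-like model of acetonitrile that member stays lower in 338, gives way in none, and the call is too close in 36; this pair was itself counted. Looking ahead to the next pair of this class, estimate the difference in the conductor-like model of acetonitrile by the one in the gas phase; eight times out of ten the two lie within 1.1 kcal/mol; the lower member stays the lower in 338 of 374 pairs that can be ranked; for a single reaction energy the median shift is 3.4 kcal/mol, two times the difference's 0.6 kcal/mol or more; the accuracy of the continuum model is not what these counts test. In this pair the difference changes by 0.4 kcal/mol, within the rule's 1.1 kcal/mol; and the trifluoromethyl member keeps the lower reaction energy from the gas phase to the conductor-like model of acetonitrile.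

How often such an estimate holds was counted on some computed cases of the class; for further cases it may hold less often.

The def2-SVP basis is too small for the bonds of oxidised sulfur. The gas-phase reaction energies are better taken from ωB97M-V/def2-TZVP, which on the same geometries gives -31.0 kcal/mol for the formyl member and -33.5 kcal/mol for the trifluoromethyl member.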